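How high is the barrier to this turn? Begin with the drawing, and you will have your answer by the end. `c1[c:10]([c:5]([c:9]([NH:7][C:2](=O)c2cccc(c2)-c2ccccn2)cc1)-[c:6]1[cH:3]ccn[c:1]1[O:4]C)C(F)([F:8])F` Find the bond C6-C5: it joins a pyridine ring, through C6, to a benzene ring, through C5, and that bond is the moving part. No bond forms or breaks: this is the passage of two joined aromatic rings through a common plane. Follow the chain away from it and you reach N7 on the benzene ring, then the carbonyl carbon C2, then a further benzene ring that carries another pyridine ring. What sits beside the bond? Of the four atoms beside the axis, C9 bears a nitrogen substituent, C10 bears a trifluoromethyl group, C1 bears a methoxy group and C3 bears a hydrogen. Geometries and energies are those of a neural network potential, OrbMol v2. Which atoms meet as the rings pass? In the flat form C1 lines up with C10, and C3 with C9. A second flat form, C1 beside C9, was left out.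

A forecaster studied this drawing and began by placing the rings almost square to each other, reasoning that any flattening pushed the methoxy oxygen toward the trifluoromethyl group. The forecaster allowed the angle to fall a little short of square, as the amide hydrogen could lean toward the methoxy oxygen or the pyridine face. This flat form was judged the harder passage, with the methoxy oxygen squeezing past the trifluoromethyl group while H3 passed the amide nitrogen. The contact at the nitrogen seemed cheap, as the amide could twist out of its ring plane, but the contact at the oxygen seemed severe, with lone pairs on oxygen and fluorine adding electrostatic repulsion to the clash. The forecaster kept the methoxy methyl pointed toward the ring nitrogen and looked for relief in splayed bonds at C6 and C5, bent rings, a stretched central bond and a trifluoromethyl group rotated to stagger F8 against the oxygen. Little return was foreseen from conjugation in the flat form, and the forecaster settled on a barrier tall enough to hold the atropisomers apart.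

Now turn to the calculation. The potential was built to copy ωB97M-V with def2-TZVPD. How far do the rings travel? The twist about C6-C5 passes from about 80° through 12° at the transition state to about 85°. And the forecast for the opening angle? The guess for the twist at the start, 82°, lay about 2° too wide. Watch the contacts next. At the transition state, where C1 meets C10, O4···F8 is down to 2.48 Å. Where C3 passes C9, H3···N7 closes to 2.20 Å at the saddle point. What about the axis itself? C6-C5 reads 1.51 Å at the transition state, against 1.49 Å in the form it leaves and 1.49 Å in the form it reaches. And the angle at C6? The angle C3-C6-C5 is 122° in the form it leaves, 120° at the saddle and 122° in the form it reaches. Does anything else move? A turn about C9-N7 comes with the motion. And the energy? The zero is the starting form, in gas-phase electronic energy. The calculation shows a barrier of 35.6 kcal/mol. The barrier comes from one starting conformer. The step ends 1.4 kcal/mol above its start, which leaves 34.2 kcal/mol for the reverse step. How did the forecast do on the height? The guess for the barrier, 31.0 kcal/mol, came out 4.6 kcal/mol too low.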